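Let us start with what stands on the board. In the first molecule, `c1ccc([N+:1](=[CH2:6])[O-:9])cc1`, N1 carries a phenyl ring, a methylene end C6 and the oxygen O9; N1 is drawn with a positive formal charge and O9 with a negative one. In the second, `N#CC[CH:2]=[CH2:8]`, the double bond runs from the unsubstituted end C8 to C2, and C2 bears a cyanomethyl group, with one saturated carbon between the alkene and the cyano group. The product is `N#CC[C@H:2]1[O:9][N:1](c2ccccc2)[CH2:6][CH2:8]1`. C6-C8 forms and O9-C2 forms, so a ring closes. C6-N1 drops to a single bond, and C8-C2 drops to a single bond. The reacting atoms form a ring of five atoms at the transition state, and the path we look at is the exo one.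

How high would we place this before any number? The forecaster reasoned that the cyanomethyl group is not conjugated with the double bond, so the alkene should behave like a plain terminal olefin. It thought that the phenyl group is mostly a spectator that might make its partner slightly less reactive. The forecaster expected a climb typical of unactivated partners, since two pi bonds would be given up while the new sigma bonds are still forming. For the reaction energy, the forecaster argued that trading two pi bonds for two sigma bonds should release energy, and that the ring and the lost conjugation with phenyl should take some of it back.

Now we need a convention: unless something else is named, an energy here is an electronic energy at ωB97M-V/def2-TZVP on geometries from B3LYP-D3(BJ)/def2-SVP in the gas phase, and a barrier is counted from the separated molecules. For this saddle point we get a barrier in electronic energy above the separated molecules at ωB97M-V/def2-TZVP//B3LYP-D3(BJ)/def2-SVP in the gas phase that comes to 5.0 kcal/mol. On the height, the blind forecast of 17.0 kcal/mol for the barrier in electronic energy above the separated molecules at ωB97M-V/def2-TZVP//B3LYP-D3(BJ)/def2-SVP in the gas phase was 12.0 kcal/mol too high. The two sides are linked by a reaction energy of -41.6 kcal/mol in electronic energy between the separate, relaxed molecules of the two sides at ωB97M-V/def2-TZVP//B3LYP-D3(BJ)/def2-SVP in the gas phase. The blind forecast of -27.0 kcal/mol for the reaction energy in electronic energy between the separate, relaxed molecules of the two sides at ωB97M-V/def2-TZVP//B3LYP-D3(BJ)/def2-SVP in the gas phase was 14.6 kcal/mol too high.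

We walk through the kinds of energy next. With vibrations at rest included we write a barrier in electronic energy with zero-point energy above the separated molecules at ωB97M-V/def2-TZVP//B3LYP-D3(BJ)/def2-SVP in the gas phase that comes to 6.7 kcal/mol. Then comes a barrier in enthalpy above the separated molecules at ωB97M-V/def2-TZVP//B3LYP-D3(BJ)/def2-SVP in the gas phase that comes to 6.1 kcal/mol. The harmonic treatment yields a barrier in free energy (harmonic, 1 atm) above the separated molecules at ωB97M-V/def2-TZVP//B3LYP-D3(BJ)/def2-SVP in the gas phase that comes to 19.5 kcal/mol. Treating the low modes differently, the calculation has a barrier in free energy (low modes after Grimme, 1 atm) above the separated molecules at ωB97M-V/def2-TZVP//B3LYP-D3(BJ)/def2-SVP in the gas phase that comes to 20.5 kcal/mol. The standard state of a free energy for dissolved species is a concentration of one mole per litre for each species, in place of a gas at one atmosphere. In that state we note a barrier in free energy (low modes after Grimme, 1 M) above the separated molecules at ωB97M-V/def2-TZVP//B3LYP-D3(BJ)/def2-SVP in the gas phase that comes to 18.6 kcal/mol.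

Same geometries, other levels: the barrier in electronic energy above the separated molecules in the gas phase, always with the saddle point and the minima on both sides as optimised at B3LYP-D3(BJ)/def2-SVP, comes to -0.6 kcal/mol at B3LYP-D3(BJ)/def2-SVP, 4.1 kcal/mol at B3LYP-D3(BJ)/def2-TZVP, -1.9 kcal/mol at PBE0-D3(BJ)/def2-SVP, 2.2 kcal/mol at ωB97X-D/def2-SVP and 5.0 kcal/mol at ωB97M-V/def2-TZVP. Against the geometry's own level, going from B3LYP-D3(BJ)/def2-SVP to B3LYP-D3(BJ)/def2-TZVP//B3LYP-D3(BJ)/def2-SVP, in electronic energy in the gas phase, raises the barrier, counted from the separated molecules, by 4.8 kcal/mol. Likewise, going from B3LYP-D3(BJ)/def2-SVP to PBE0-D3(BJ)/def2-SVP//B3LYP-D3(BJ)/def2-SVP, in electronic energy in the gas phase, lowers the barrier, counted from the separated molecules, by 1.3 kcal/mol, and going from B3LYP-D3(BJ)/def2-SVP to ωB97X-D/def2-SVP//B3LYP-D3(BJ)/def2-SVP, in electronic energy in the gas phase, raises the barrier, counted from the separated molecules, by 2.8 kcal/mol.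

The media close the round. For acetonitrile, going from the gas phase to a conductor-like polarizable continuum model of acetonitrile at B3LYP-D3(BJ)/def2-SVP, in electronic energy, raises the barrier, counted from the separated molecules, by 3.8 kcal/mol, and going from the gas phase to the SMD (solvation model based on density) continuum model of acetonitrile at B3LYP-D3(BJ)/def2-SVP, in electronic energy, raises the barrier, counted from the separated molecules, by 2.9 kcal/mol. For toluene, going from the gas phase to a conductor-like polarizable continuum model of toluene at B3LYP-D3(BJ)/def2-SVP, in electronic energy, raises the barrier, counted from the separated molecules, by 2.0 kcal/mol, and going from the gas phase to the SMD (solvation model based on density) continuum model of toluene at B3LYP-D3(BJ)/def2-SVP, in electronic energy, raises the barrier, counted from the separated molecules, by 1.7 kcal/mol.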